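Which bonds have to be made and broken in the step `[BH3-:1][NH3+:7].C[C:4](C)=[N:2]c1ccc(Br)cc1>>[BH2:1][NH2:7].C[CH:4](C)[NH:2]c1ccc(Br)cc1`, and between which named atoms? The step drawn here, read from left to right, is a transfer of two hydrogens from an amine borane to an imine. H7-N2 and H1-C4 are the new bonds on the product side, and H7-N7 and B1-H1 are gone. C4-N2 drops to a single bond. The first reactant is the amine borane `[BH3-:1][NH3+:7]`, in which B1 and N7 are joined to each other. B1 bears three hydrogens, H1 among them, and carries a formal negative charge. N7 also bears three hydrogens, H7 among them, and carries a formal positive charge. The second reactant is the imine `C[C:4](C)=[N:2]c1ccc(Br)cc1`. Its C4 carries two methyl groups and is double-bonded to N2, and neither C4 nor N2 bears a hydrogen. N2 is attached to a six-membered carbon ring with a bromine atom para to N2. On the product side stands the aminoborane `[BH2:1][NH2:7]`, with two hydrogens on B1, two on N7 and no formal charge on either atom. Next to it stands the amine `C[CH:4](C)[NH:2]c1ccc(Br)cc1`, in which C4 carries the former H1 and two methyl groups, while N2 carries the former H7 and the bromine-bearing ring.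

The comparison is of electronic energies in the gas phase; one set of geometries, optimised at B3LYP-D3(BJ)/def2-SVP, serves both levels; reaction energies are differences between the separate, relaxed molecules of the two sides. From B3LYP-D3(BJ)/def2-SVP to B3LYP-D3(BJ)/def2-TZVP this step's reaction energy goes from -29.1 kcal/mol to -27.4 kcal/mol; the shift is +1.7 kcal/mol. In this class, with 127 steps counted, the median shift is +1.1 kcal/mol and eight of ten fall between +0.5 kcal/mol and +1.8 kcal/mol; this step, one of those counted, lies inside that span. Given a further step of the class, its reaction energy at B3LYP-D3(BJ)/def2-SVP plus 1.1 kcal/mol stands for the one at B3LYP-D3(BJ)/def2-TZVP, with a margin of 0.7 kcal/mol, that span's farthest reach from its median; the margin tells how well the one level can stand in for the other in this class, not how accurate either is. Applied to this step, the rule turns -29.1 kcal/mol into -28.0 kcal/mol (plus 1.1 kcal/mol); the calculation at B3LYP-D3(BJ)/def2-TZVP has -27.4 kcal/mol, a gap of 0.6 kcal/mol, inside the margin.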